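The question is how far along its path the saddle point of this step lies, and how that place stands among the steps of its class.

Read off the drawing `c1ccc([C:6]#[N+:1][CH2-:9])cc1.FC(F)(F)C[C:8]#[CH:2]>>FC(F)(F)C[C:8]1=[CH:2][CH2:9][N:1]=[C:6]1c1ccccc1`, a phenyl ring sits on C6 and two hydrogens sit on C9, while on the other molecule a single hydrogen sits on C2 and a trifluoroethyl group sits on C8. That group reaches C8 through its methylene carbon. Its three fluorines stand on the carbon next to that methylene, and no fluorine stands on a reacting atom.

As drawn, from left to right, this step is a 1,3-dipolar cycloaddition of a nitrile ylide to an alkyne.

The ylide is `[CH2-:9][N+:1]#[C:6]c1ccccc1`: a chain of C6, N1 and C9, with C6 triple-bonded to N1, a formal positive charge on N1 and a formal negative charge on C9. The phenyl ring hangs on C6, the end of the chain away from the methylene end C9. The alkyne is `[CH:2]#[C:8]CC(F)(F)F`: C8 and C2 are joined by a triple bond, C2 is the end of the carbon chain, and C8 is the inner alkyne carbon.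

Two bonds form in this step, C6-C8 and C9-C2, and no bond is drawn as breaking. C6, the carbon with the phenyl ring, joins C8, the carbon with the trifluoroethyl group. C9, the methylene end, joins C2, the carbon with the hydrogen.

The product is `FC(F)(F)C[C:8]1=[CH:2][CH2:9][N:1]=[C:6]1c1ccccc1`. Its ring has five members, one of them a nitrogen. Going round it from N1, the atoms are C6, C8, C2 and C9, and C9 closes back onto N1. The triple bond C8-C2 of the alkyne stands as a double bond in the product, and N1 is doubly bonded to C6 as drawn. The product carries no formal charge, and C9 is a ring methylene between N1 and C2. The phenyl ring stays on C6 and the trifluoroethyl group stays on C8, which puts these two substituents on neighbouring ring atoms. C2 keeps its hydrogen and C9 its two hydrogens. No hydrogen moves, and the product holds every atom of the two reactants.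

At B3LYP-D3(BJ)/def2-SVP in the gas phase: electronic energies, counted from the complex of the two partners; a bond's progress is the share made of its change in Wiberg bond order between the path's two ends. The step has a barrier of 10.5 kcal/mol and a reaction energy of -86.6 kcal/mol. The saddle point in numbers: C6-C8 2.48 Å (bond order 0.19) and C9-C2 2.46 Å (bond order 0.21). There the two forming bonds have come 19% of their way on the mean; in its class, 207 steps computed alike, the median is 19% and eight of ten lie between 16% and 20%: this step lies at that median. Up to a reaction energy of -86.8 kcal/mol, their median, these steps make up the more downhill half, with saddle points at a median of 18%; the other half at 19%: within a point of each other: in this class the two halves do not part; this step is of the less downhill half. Three classes computed alike, in the order of their median reaction energies, each with that median and with the median of how far the bonds have come at its saddle points: this step's own class, 207 steps: -86.8 kcal/mol, 19%; 54 steps of the kind a 1,4-shift of a hydrogen from the syn alkyl group of a carbonyl oxide to its end oxygen: -17.3 kcal/mol, 44%; 72 steps of the kind a [3,3]-sigmatropic shift of an allylic azide (Winstein rearrangement): +3.5 kcal/mol, 52%. Within 3 points of the median of this step's class: there lie eight of ten or more of its steps, and so much a next step of the class has to allow for.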